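`C/[C:7]([CH3:5])=[C:8](\c1ccccn1)[CH:4]=[O:1]`

Study notes on one step, and on what "the barrier" means for it. On C8 sit a pyridine ring and the aldehyde carbon C4, which carries O1. C7 is double-bonded to C8 and carries two methyl groups, and C5 is one of them. The drawing: `C/[C:7]([CH3:5])=[C:8](\c1ccccn1)[CH:4]=[O:1]>>C[C:7](=[CH2:5])/[C:8](c1ccccn1)=[CH:4]\[OH:1]`.

The step drawn here, read from left to right, is a [1,5] sigmatropic shift of hydrogen from a methyl group, cis to the carbonyl group, to the oxygen of an enone or enal, giving a dienol.

Reading across the drawing, the H5-C5 bond breaks and H5-O1 forms. C5-C7 rises to a double bond, C7-C8 drops to a single bond, C8-C4 rises to a double bond, and C4-O1 drops to a single bond.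

The forecaster reasoned that the methyl carbon-hydrogen bond would be strong, and mistakenly took it to be unactivated, though that bond is allylic. It expected the migrating hydrogen to have to bridge a carbon and an oxygen lying rather far apart. The forecaster thought that the cyclic array and the oxygen as acceptor should lower the cost somewhat. It judged that the climb should still stay costly.

For the end of the step, the forecaster reasoned that giving up a carbonyl for a carbon-carbon double bond should be a penalty. It expected conjugation in the dienol to soften that penalty, and it mistakenly expected the pyridine nitrogen to help by accepting the proton of the new hydroxyl, which in the drawn dienol lies trans to the ring, out of the nitrogen's reach. The forecaster thought that swapping the conjugated double bond for a terminal methylene would cost something. It concluded that the dienol should lie above the aldehyde.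

How high is the saddle point? Unless something else is named, an energy here is an electronic energy at ωB97M-V/def2-TZVP on geometries from B3LYP-D3(BJ)/def2-SVP in the gas phase and a barrier is counted from the reactant at its lowest located minimum. For this step the calculation gives a barrier of 27.5 kcal/mol at ωB97M-V/def2-TZVP//B3LYP-D3(BJ)/def2-SVP in the gas phase, in electronic energy, above the reactant at its lowest located minimum. The blind forecast of 36.0 kcal/mol for the barrier in electronic energy above the reactant at its lowest located minimum at ωB97M-V/def2-TZVP//B3LYP-D3(BJ)/def2-SVP in the gas phase proved 8.5 kcal/mol too high.

A second place to count from is the minimum at the reactant end of the path, which yields a barrier of 27.5 kcal/mol at ωB97M-V/def2-TZVP//B3LYP-D3(BJ)/def2-SVP in the gas phase, in electronic energy, above the minimum at the reactant end of the path.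

Now the level of theory, with the geometries kept. On the geometries optimised at B3LYP-D3(BJ)/def2-SVP, the saddle point's and those of the minima on both sides, the barrier in electronic energy above the reactant at its lowest located minimum in the gas phase comes to 23.7 kcal/mol at B3LYP-D3(BJ)/def2-SVP, 27.4 kcal/mol at B3LYP/6-31G(d), 25.6 kcal/mol at B3LYP-D3(BJ)/def2-TZVP, 27.3 kcal/mol at ωB97X-D/def2-TZVP and 27.5 kcal/mol at ωB97M-V/def2-TZVP.

Next, each shift against the level that made the geometries. With B3LYP-D3(BJ)/def2-SVP as the reference, B3LYP/6-31G(d)//B3LYP-D3(BJ)/def2-SVP gives a barrier, counted from the reactant at its lowest located minimum, that is 3.7 kcal/mol higher, in electronic energy in the gas phase. Likewise, with B3LYP-D3(BJ)/def2-SVP as the reference, B3LYP-D3(BJ)/def2-TZVP//B3LYP-D3(BJ)/def2-SVP gives a barrier, counted from the reactant at its lowest located minimum, that is 1.9 kcal/mol higher, in electronic energy in the gas phase. And with B3LYP-D3(BJ)/def2-SVP as the reference, ωB97X-D/def2-TZVP//B3LYP-D3(BJ)/def2-SVP gives a barrier, counted from the reactant at its lowest located minimum, that is 3.6 kcal/mol higher, in electronic energy in the gas phase.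

The step ends in the dienol `C=C(C)/C(=C\O)c1ccccn1`. The path closes with a 5.7 kcal/mol reaction energy at ωB97M-V/def2-TZVP//B3LYP-D3(BJ)/def2-SVP in the gas phase, in electronic energy, between the minima at the two ends of the path. The separate reactant and product give a 5.7 kcal/mol reaction energy at ωB97M-V/def2-TZVP//B3LYP-D3(BJ)/def2-SVP in the gas phase, in electronic energy, between the reactant and the product, each at its lowest located minimum. The geometry level itself gives a 6.3 kcal/mol reaction energy at B3LYP-D3(BJ)/def2-SVP in the gas phase, in electronic energy, between the minima at the two ends of the path. As for where the dienol lies, the blind forecast of 8.0 kcal/mol for the reaction energy in electronic energy between the reactant and the product, each at its lowest located minimum at ωB97M-V/def2-TZVP//B3LYP-D3(BJ)/def2-SVP in the gas phase proved 2.3 kcal/mol too high.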